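`[C@H:1]1([CH2:7][CH2:4][C@@H:6]([C:8](=O)Nc2c3nc(ccc3ccc2)C)[CH2:3][CH2:2]1)[NH:5]Cc1ncc2OCCOc2c1`

An amide carbon, C8, hangs on C6 and an amine nitrogen, N5, hangs on C1, at opposite positions of the ring. The molecule is `[C@H:1]1([CH2:7][CH2:4][C@@H:6]([C:8](=O)Nc2c3nc(ccc3ccc2)C)[CH2:3][CH2:2]1)[NH:5]Cc1ncc2OCCOc2c1`. The moving atoms C6, C3, C2, C1, C7 and C4 make up the whole ring, while the amide nitrogen leads to a methylquinoline and N5 carries a methylene joined to a pyridine fused to a dioxane ring. The motion is a cyclohexane ring leaving its chair. In the chair, C8 on C6 is equatorial and N5 on C1 is equatorial. OrbMol v2 (a neural network potential) produced both geometries and energies.

The forecaster began from the ring's only two substituents, a trans pair at opposite positions, and reasoned that with no geminal or adjacent crowding the profile would stay close to that of unsubstituted cyclohexane. It placed the main cost in eclipsing along C3-C2 and C7-C4 and around the ring in a half-chair-like passage, with some angle strain on top. In the twist-boat, it judged, both groups could sit roughly pseudo-equatorial (a mistake, since in such a trans pair either both are isoclinal or one is pseudo-axial), clear of any flagpole site, and add little penalty. It also reasoned that turning about C6-C8 could ease contacts near the transition region, while N5 was small and flexible and its heteroaryl arm pointed away. The internal contact between the amide hydrogen and the quinoline nitrogen lay beyond C8, it noted, and stayed untouched by the ring motion. The two long arms seemed too far apart to gain much attraction, though it allowed that folding could trim the barrier a little and that a substituent passing an eclipsed position could add a little. On those grounds it committed to values for the barrier and the twist-boat close to those of plain cyclohexane.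

The two minima are a chair and a twist-boat. In the chair the ring's puckering amplitude is 0.58 Å, at the saddle point 0.59 Å, in the twist-boat 0.78 Å. How high is the pass out of the chair? Values are gas-phase electronic energy, measured from the starting form, except where stated. The calculation returns a barrier of 10.3 kcal/mol in electronic energy. The barrier comes from one starting conformer. The guess of 10.8 kcal/mol for the barrier in electronic energy came out 0.5 kcal/mol too high. The potential aims to copy ωB97M-V with def2-TZVPD. The step also carries 10.6 kcal/mol as the free energy of activation at 298 K (Grimme's treatment of low modes). Where does the step end? The second minimum sits 5.3 kcal/mol above the first in electronic energy. The guess for the end minus the start in electronic energy, 5.9 kcal/mol, ended up 0.6 kcal/mol too high. The free energy of the step at 298 K comes to 5.2 kcal/mol. The twist-boat then faces a return barrier of 5.0 kcal/mol in electronic energy. The step ends short of the opposite chair, which was not computed.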